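Every bond in this molecule stays in place on both sides of the step, and the start and the end are the same drawing. You asked what it takes for the two halves to swing past each other, and the answer begins at one bond. Here it is: `[c:7]12[cH:2]cccc2c([n:3][n:4]1-[c:6]1[c:8]([F:9])cc(c[c:5]1[F:1])C(O)=O)Oc1c(Cl)cccc1Cl`. The moving part is N4-C6, which joins a nitrogen of the fused five-membered ring to the benzene ring carrying the acid group, with that acid group para to C6. The motion is a turn about the bond between two aromatic rings, by way of the flat form. Keep your eye on the atoms flanking that bond, for they are the ones that meet. Of the four atoms beside the axis, C8 bears a fluorine, C5 bears a fluorine, C7 belongs to a fused ring and N3 is bare. In the flat form C7 lines up with C5, and N3 with C8. H2 sits on the carbon next to C7, in the six-membered ring fused to the five-membered one, and the dichlorophenoxy group hangs from the far carbon of the five-membered ring. OrbMol v2 (a neural network potential) yielded both energies and geometries.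

Before any of that ran, a forecaster saw only the drawing and the motion. It set the acid group aside, as it lay para to the bond and had little steric effect, with only a faint electronic pull across N4-C6. In the flat form it saw two contacts forced at once: F1 on C5 pointing at H2 in the bay of the fused ring, the harder of the pair though softened by a faint attraction, and F9 on C8 facing the lone pair of N3, where there was little bulk but real repulsion between electron-rich centres. It judged that the weak pull of conjugation toward flatness would lose to the two fluorines, leaving a strongly twisted minimum rather than the modest twist of an aryl ring without them. It still took the barrier to be moderate, since fluorine is small and the five-membered ring splays its neighbours outward. In-plane bending of N4-C6 and of the carbon-fluorine bonds would relieve some strain, and recovered conjugation would repay a little more. The remote dichlorophenoxy group it treated as a spectator.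

Now for what came back. Gas-phase electronic energy is meant, counted from the first minimum. The end lies at 0.0 kcal/mol against the start, which counts as level. Between those two points the path climbs over a barrier of 11.2 kcal/mol. The path started from a single starting conformer. The guess for the barrier, 6.5 kcal/mol, was 4.7 kcal/mol too low. The potential was fitted to ωB97M-V in def2-TZVPD. Read the geometry the same way, point by point. The angle between the two ring planes is about 55° at the start, 0° in the transition structure and about 55° at the end. For the twist at the start the guess, 55°, equals what was computed. At the saddle point the torsion angle C7-N4-C6-C8 comes to 180°. Where C7 passes C5, H2···F1 closes to 1.95 Å in the transition structure. At the transition state, where N3 meets C8, N3···F9 is down to 2.46 Å. The angle C7-N4-C6 goes from 128° through 136° at the transition state to 128°. At the start N4-C6 is 1.40 Å, at the transition state 1.41 Å, at the end 1.40 Å. One limit remains on what this path covers. One ring is symmetric about the axis in the drawing, so a turn in the opposite sense brings equivalent atoms together; it was not computed.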